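`O=c1n([C@@H]2O[C@H](CO)[C@@H](C2)O)nc([CH:7]=[O:4])c(=O)[nH]1.N1(C(C)=C(S[C:5]1)C)C.CO`

I begin with the aldehyde. C7 carries O4 and one hydrogen, and it hangs on a ring carbon that stands next to a ring nitrogen and a ring carbonyl. Now the other partner. C5 sits between the sulfur and a nitrogen bearing a methyl group. I write the step down: `O=c1n([C@@H]2O[C@H](CO)[C@@H](C2)O)nc([CH:7]=[O:4])c(=O)[nH]1.N1(C(C)=C(S[C:5]1)C)C.CO>>O=c1[nH]c(=O)c([C@H:7]([O-:4])[c:5]2[n+](C)c(c(s2)C)C)nn1[C@H]1C[C@@H](O)[C@H](O1)CO.CO`. The drawing shows an addition of an N-heterocyclic carbene to an aldehyde, with methanol beside the oxygen.

I commit to the changes. C7-C5 forms. O4-C7 turns into a single bond. In the product O4 bears a negative charge and the nitrogen beside C5 bears a positive one. The methanol stands unchanged on both sides.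

What would one expect from these structures? The forecaster was shown the drawings, the changing bonds, the method and what was asked, but no number. The forecaster reasoned that the ring would make C7 a strong acceptor. It reasoned that the carbene lone pair would be a strong donor. Both should push the barrier down. The forecaster argued that separated charge would lack support in the gas phase. It thought the partners would pay to reorganise before attack. It expected the methanol beside O4 to offset much of that cost. The forecaster weighed all this into one barrier. The forecaster reasoned that such reactive partners would give a fairly early transition state. It thought charge separation in the gas phase would shift that somewhat later. It weighed the two into one distance for the forming bond.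

Now I need the geometry. The calculation finds C7-C5 measuring 2.25 Å at the saddle point, beside C7-C5 of length 1.55 Å at the end of the path. For this distance, the blind forecast of 2.08 Å for C7-C5 in the transition state was 0.17 Å too short.

How far have the two bonds changed? GFN2-xTB provided the bond orders, of Wiberg's kind. The computed structure shows a bond order of 0.28 for C7-C5 in the transition structure and a bond order of 1.68 for O4-C7.

Next, how high is the step? Gas-phase electronic energy is meant, measured from the starting minimum; at the start of the path the molecules lie together as a single complex. Both geometries and energies stem from OrbMol v2 (a neural network potential). The potential mimics ωB97M-V/def2-TZVPD. A small network taught on like steps at the potential's target DFT level adjusted the electronic energies and left the geometries unchanged. I get a barrier of 4.0 kcal/mol. The blind forecast of 7.0 kcal/mol for the barrier lay 3.0 kcal/mol too high. One conformer and arrangement of the partners was followed, and a lower one is not ruled out.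

Where does the step end? I write down a reaction energy of -10.0 kcal/mol from start to end of the path, where the products lie together as one complex. Not drawn is a hydrogen bond at the saddle point and at the end, from a hydroxyl hydrogen of the methanol to O4.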